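Start with what is drawn: `CC(=O)[C:6]#[N+:2][O-:7].C[C:5]#[C:8]c1ccco1>>CC(=O)[c:6]1[n:2][o:7][c:5](C)[c:8]1-c1ccco1`. C6 carries an acetyl group and is joined through N2 to O7. On the other partner, C5 carries a methyl group and C8 carries a furan ring. Which bonds must form? C6-C8 and O7-C5, and these close a five-membered ring. The step drawn here, read from left to right, is a 1,3-dipolar cycloaddition of a nitrile oxide to an alkyne.

What should you expect from the structures alone? The forecaster reasoned that the acetyl group pulls electron density out of the dipole. It reasoned that the furan ring should make C8 the nucleophilic end of the alkyne, matched to the electrophilic C6, but it was probably mistaken about C8, since donation from the furan ring should make the far carbon, C5, the nucleophilic end. The forecaster judged that substituents on both alkyne carbons would push the barrier upward. And the reaction energy? The forecaster argued that two pi bonds are traded for two sigma bonds. It reasoned that the high-energy dipole would be consumed and an aromatic ring gained.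

So how high is the barrier? You first need to know what that word means here. Barriers are counted from the separated molecules; unless something else is named they are given in electronic energy, in the gas phase, at ωB97M-V/def2-TZVP//B3LYP-D3(BJ)/def2-SVP. For the bare saddle point, the calculation finds a barrier of 14.3 kcal/mol in electronic energy above the separated molecules at ωB97M-V/def2-TZVP//B3LYP-D3(BJ)/def2-SVP in the gas phase. The blind forecast of 14.0 kcal/mol for the barrier in electronic energy above the separated molecules at ωB97M-V/def2-TZVP//B3LYP-D3(BJ)/def2-SVP in the gas phase was 0.3 kcal/mol too low, which counts as a hit.

Now take the kinds of energy one at a time. Zero-point energy is the vibrational energy that a molecule keeps even at absolute zero. With that term included, the saddle point sits at a barrier of 14.8 kcal/mol in electronic energy with zero-point energy above the separated molecules at ωB97M-V/def2-TZVP//B3LYP-D3(BJ)/def2-SVP in the gas phase. Move on to enthalpy and you reach a barrier of 14.4 kcal/mol in enthalpy above the separated molecules at ωB97M-V/def2-TZVP//B3LYP-D3(BJ)/def2-SVP in the gas phase. What about free energy? Here you meet a barrier of 28.1 kcal/mol in free energy (harmonic, 1 atm) above the separated molecules at ωB97M-V/def2-TZVP//B3LYP-D3(BJ)/def2-SVP in the gas phase. Seen as a shift, going from electronic energy to free energy (harmonic, 1 atm) at B3LYP-D3(BJ)/def2-SVP in the gas phase raises the barrier, counted from the separated molecules, by 13.8 kcal/mol. The treatment of low modes brings a barrier of 28.6 kcal/mol in free energy (low modes after Grimme, 1 atm) above the separated molecules at ωB97M-V/def2-TZVP//B3LYP-D3(BJ)/def2-SVP in the gas phase. Change the standard state and you read a barrier of 26.2 kcal/mol in free energy (harmonic, 1 M) above the separated molecules at ωB97M-V/def2-TZVP//B3LYP-D3(BJ)/def2-SVP in the gas phase. With both choices in place, you have a barrier of 26.7 kcal/mol in free energy (low modes after Grimme, 1 M) above the separated molecules at ωB97M-V/def2-TZVP//B3LYP-D3(BJ)/def2-SVP in the gas phase.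

Where does the step lead? The calculation arrives at a -87.9 kcal/mol reaction energy in electronic energy between the separate, relaxed molecules of the two sides at ωB97M-V/def2-TZVP//B3LYP-D3(BJ)/def2-SVP in the gas phase. The blind forecast of -70.0 kcal/mol for the reaction energy in electronic energy between the separate, relaxed molecules of the two sides at ωB97M-V/def2-TZVP//B3LYP-D3(BJ)/def2-SVP in the gas phase was 17.9 kcal/mol too high. The path itself has a -79.5 kcal/mol reaction energy in electronic energy between the minima at the two ends of the path at ωB97M-V/def2-TZVP//B3LYP-D3(BJ)/def2-SVP in the gas phase. The path also shows a -71.9 kcal/mol reaction energy in electronic energy between the minima at the two ends of the path at B3LYP-D3(BJ)/def2-SVP in the gas phase.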